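`C[C@H:7]1[CH:1]=[C:8](Cl)[CH2:5][N:4]=[N:9]1`

The saturated ring carbon C7 of `C[C@H:7]1[CH:1]=[C:8](Cl)[CH2:5][N:4]=[N:9]1` carries a methyl group and one hydrogen, and it is a stereocentre as drawn. The other saturated ring carbon, C5, is a methylene group with no substituent. C7 is bonded to N9 and C5 is bonded to N4, and the two nitrogens are joined to each other by a double bond. The two remaining ring atoms are C1, which bears one hydrogen, and C8, which bears the chlorine atom; a carbon-carbon double bond joins them. The molecule is a single six-membered ring of four carbons and two neighbouring nitrogens. The labelled structure `C[C@H:7]1[CH:1]=[C:8](Cl)[CH2:5][N:4]=[N:9]1` gives the order around the ring: C7, C1, C8, C5, N4, N9. The reaction as drawn is `C[C@H:7]1[CH:1]=[C:8](Cl)[CH2:5][N:4]=[N:9]1>>C/[CH:7]=[CH:1]/[C:8](Cl)=[CH2:5].[N:4]#[N:9]`. In it, C7-N9 breaks and C5-N4 breaks, and the ring opens at these two places. N4-N9 rises to a triple bond, and the two nitrogens leave as dinitrogen, `N#N`. C7-C1 rises to a double bond, C8-C5 rises to a double bond, and C1-C8 drops to a single bond. The carbon product is the open-chain diene `[CH2:5]=[C:8](Cl)/[CH:1]=[CH:7]/C`, whose chain runs C7, C1, C8, C5. The methyl group stays on C7, which keeps one hydrogen and is no longer a stereocentre. C1 keeps its hydrogen and is an inner carbon of the diene. The chlorine atom stays on C8, the other inner carbon, next to the terminal methylene group C5. The methyl group and C8 are drawn trans to each other. The two products hold all the atoms of the reactant.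

This reaction's class has a card, which rests on 36 reactions of our own computing; each is, as drawn, a retro-Diels-Alder loss of dinitrogen from a 3,6-dihydropyridazine to a diene, and has a path that joins its two ends; all of them start from a 3,6-dihydropyridazine with groups beside nitrogen and on the double bond, and vary in the group on a double-bond carbon of 3,6-dihydropyridazine, with a fixed methyl group on the saturated ring carbon on the far side of the double bond. A barrier counts from the minimum at the reactant end of the path; all energies are electronic, at ωB97M-V/def2-TZVP//B3LYP-D3(BJ)/def2-SVP in the gas phase. On the card the middle eight tenths of the barriers run from 11.6 kcal/mol to 12.9 kcal/mol, around a median of 12.3 kcal/mol. The card's test on itself: each member is left out in turn and given the median of the others; the mean absolute error is 0.5 kcal/mol, and 97% of the estimates lie within two kcal/mol. Made without this reaction, the estimate is 12.3 kcal/mol. The calculation gives a barrier of 11.9 kcal/mol. This barrier lies inside the span in which eight of ten of the card's barriers lie. The estimate missed by 0.4 kcal/mol, too high; that is about as large as the card's mean error of 0.5 kcal/mol. At the saddle point, for C7-N9 the card's middle eight tenths run from 1.84 Å to 1.90 Å, the card's estimate is 1.88 Å, the calculated length 1.84 Å; for C5-N4 the card's middle eight tenths run from 1.74 Å to 1.81 Å, the card's estimate is 1.77 Å, the calculated length 1.81 Å. As judged by how far its bonds have changed, the saddle point is early.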